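Pair notes, one change. Start with the drawn structures. The alkene is the same in both reactions, `CO/[CH:9]=[CH:2]/C=O`, with the methoxy group on C9 and the aldehyde group on C2. Its partner is `N#CC[C:3]#[N+:4][S-:7]` in the cyanomethyl member and `FC(F)[C:3]#[N+:4][S-:7]` in the difluoromethyl member. In each partner the chain runs C3, N4, S7, and the varied group stands directly on C3. So the change sits on a reacting atom, the one that must bond to C9. In the cyanomethyl member a methylene stands between C3 and the cyano group. In the difluoromethyl member the two fluorines sit on the carbon attached to C3.

Two bonds form, C3-C9 and S7-C2, and these close a five-membered ring. C9-C2 drops to a single bond. C3-N4 is drawn as a triple bond in the reactant and as a double bond in the product.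

The forecaster reasoned that the pull of the cyano group would reach C3 only through the methylene. The forecaster judged that the two fluorines would pull harder on C3. The forecaster mistook C9 for the electron-rich end of the alkene, which is in fact C2. On that premise, it expected the stronger pull to help C3 bond to C9. The forecaster expected the difluoromethyl member to have the lower barrier, and it guessed a size for the gap.

Barriers are counted from the separated molecules; unless something else is named they are given in electronic energy, in the gas phase, at ωB97M-V/def2-TZVP//B3LYP-D3(BJ)/def2-SVP. The blind forecast that the difluoromethyl member would have the lower barrier does not hold: the barrier in electronic energy above the separated molecules at ωB97M-V/def2-TZVP//B3LYP-D3(BJ)/def2-SVP in the gas phase for the cyanomethyl member, 7.9 kcal/mol, is lower than that for the difluoromethyl member, 9.5 kcal/mol. On the size of the gap, the blind forecast of 1.5 kcal/mol for the gap by which the difluoromethyl member would lie below the other, both barriers taken in electronic energy above the separated molecules at ωB97M-V/def2-TZVP//B3LYP-D3(BJ)/def2-SVP in the gas phase, came out 3.1 kcal/mol too large. For the pair itself, the barrier in electronic energy above the separated molecules at ωB97M-V/def2-TZVP//B3LYP-D3(BJ)/def2-SVP in the gas phase of the difluoromethyl member lies 1.6 kcal/mol above that of the cyanomethyl member.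

Now the two transition states. Charges are IAO charges and bond orders are Wiberg bond orders in the IAO basis, at B3LYP-D3(BJ)/def2-SVP. In the calculation, the transition state is early in both members. The bonds to ask about are C3-C9, on the atom that carries the varied group, and then S7-C2, at the other end of the new ring. The two members are about the same in the share of its change in bond order that C3-C9 has made, the share of its change in bond order that S7-C2 has made, the charge on C9 and the charge on C2, all at the transition state. Inside the difluoromethyl member, at the transition state of the difluoromethyl member, C3-C9 is further along than S7-C2.

Next come the computed charges on the two atoms of the partner that take up new bonds. At C3, where the group stands, the charge on C3 at the transition state of the difluoromethyl member, 0.06 e, is more negative than that at the transition state of the cyanomethyl member, 0.12 e. Over at the sulfur, the charge on S7 at the transition state of the difluoromethyl member, 0.11 e, is more positive than that at the transition state of the cyanomethyl member, 0.08 e.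

Then the end of the step, the closed rings `CO[C@@H]1C(CC#N)=NS[C@H]1C=O` and `CO[C@H]1C(C(F)F)=NS[C@@H]1C=O`: the reaction energy in electronic energy between the separate, relaxed molecules of the two sides at ωB97M-V/def2-TZVP//B3LYP-D3(BJ)/def2-SVP in the gas phase for the cyanomethyl member, -47.4 kcal/mol, and that for the difluoromethyl member, -48.1 kcal/mol, are about the same.

One more pair of barriers to keep beside the first: the barrier in electronic energy above the separated molecules at B3LYP-D3(BJ)/def2-SVP in the gas phase for the difluoromethyl member, 3.9 kcal/mol, is higher than that for the cyanomethyl member, 2.4 kcal/mol.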